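`CCC[C:4]#[N+:8][S-:2].C[C:9](C)=[CH2:5]>>CCC[C:4]1=[N:8][S:2][CH2:5][C:9]1(C)C`

`CCC[C:4]#[N+:8][S-:2].CS[C:9](C)=[CH2:5]>>CCC[C:4]1=[N:8][S:2][CH2:5][C@@:9]1(C)SC`

The two reactions shown share their class: either one, taken from left to right as drawn, is a 1,3-dipolar cycloaddition of a nitrile sulfide to an alkene.

In both the methyl member and the methylthio member, the left-hand side holds the same nitrile sulfide: a propyl chain on C4, C4 triple-bonded to N8, and N8 bonded to S2, with the positive formal charge on N8 and the negative one on S2. Beside it stands an alkene whose methylene end C5 is double-bonded to C9, and C9 carries one methyl group in both members. The right-hand side of each reaction is a single molecule with a five-membered ring. Two bonds are new there: C4-C9 forms and S2-C5 forms. C4-N8 is drawn double on the right-hand side, C9-C5 drops to a single bond, and the formal charges on N8 and S2 are gone. The one group that changes is on C9: a second methyl group in the methyl member, a methylthio group joined through its own sulfur atom in the methylthio member. On the left-hand side this group stands directly on C9, an alkene carbon and an atom whose bonds change. On the right-hand side it stands on that same atom, now a ring carbon bonded to C4 and C5.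

Neither the kind of energy nor the medium changes: each number is an electronic reaction energy in the gas phase; lower means more negative or less positive, and a lower member is named only where the two differ by more than 1.0 kcal/mol; structures are not part of the comparison: reactants and products are those optimised at B3LYP-D3(BJ)/def2-SVP for both levels; for both members the reaction energy is taken between the separate, relaxed molecules of the two sides, right-hand side less left-hand side.

For the reaction energy at B3LYP-D3(BJ)/def2-SVP the calculation returns -41.4 kcal/mol for the methyl member and -44.9 kcal/mol for the methylthio member; the methylthio member's reaction energy is the lower of the two, by 3.5 kcal/mol.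

At ωB97M-V/def2-TZVP, -48.7 kcal/mol is computed as the reaction energy of the methyl member, -50.5 kcal/mol as that of the methylthio member; the methylthio member's reaction energy is the lower of the two, by 1.8 kcal/mol.

The difference, the methylthio member's reaction energy less the methyl member's, is itself a reaction energy: that of a formal exchange, the methylthio member's reaction run forwards and the methyl member's run backwards.

As the level changes, the methyl member's reaction energy shifts by -7.3 kcal/mol, the methylthio member's by -5.6 kcal/mol: the difference goes from -3.5 kcal/mol to -1.8 kcal/mol, a change of 1.7 kcal/mol.

For 1,131 pairs from 621 reactions of the class, signs aside, the median is 7.4 kcal/mol for a reaction energy's shift and 0.5 kcal/mol for a difference's change, and 1.1 kcal/mol bounds the change in eight pairs out of ten; 879 pairs can be ranked at B3LYP-D3(BJ)/def2-SVP, and at ωB97M-V/def2-TZVP the ranking is unchanged in 798, reversed in none and lost, as too close, in 81; this pair was itself counted.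

Given a further pair from this class, carry the difference at B3LYP-D3(BJ)/def2-SVP over unchanged; eight times out of ten the difference at ωB97M-V/def2-TZVP lies within 1.1 kcal/mol of that; the lower member stays the lower in 798 of 879 pairs that can be ranked; the 0.5 kcal/mol of a difference compares with 7.4 kcal/mol for a reaction energy on its own: at least double; what is measured is the change of level, not the error of either level.

Held against that rule, this pair's difference changes by 1.7 kcal/mol, outside the rule's 1.1 kcal/mol; the methylthio member stays the lower member, at B3LYP-D3(BJ)/def2-SVP and at ωB97M-V/def2-TZVP.

How often such an estimate holds was counted on some computed cases of the class; for further cases it may hold less often.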